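The question is how high the barrier of this step stands, and which kind of energy and which zero that number belongs to. In the reaction `CC[C@H:2]([CH2:4]C(=O)C(F)(F)F)[O:3][C:6](SC)=[S:8]>>CC/[CH:2]=[CH:4]\C(=O)C(F)(F)F.CS[C:6](=[O:3])[SH:8]`, C2 carries an ethyl group and O3, and O3 leads to C6, which bears a methylthio group and the thiocarbonyl sulfur S8. C4, next to C2, carries H4 and a trifluoroacetyl group. The S8-H4 bond forms, and the C4-H4 and C2-O3 bonds break. C4-C2 rises to a double bond, O3-C6 rises to a double bond, and C6-S8 drops to a single bond. The reacting atoms form a ring of six atoms at the transition state, which is s-cis at the carbonyl group on C4. As drawn, from left to right, this step is a Chugaev elimination.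

The forecaster reasoned that the ketone on C4 would acidify H4 and that conjugation with the new double bond would help the transition state. It expected these effects to bring the barrier down from that of an unactivated xanthate. The forecaster judged the exchange of bonds to be favourable on its own. It reasoned that the ethyl and acyl groups on the same side of the alkene would cost energy, and that the step would end uphill.

Unless something else is named, barriers are counted from the reactant at its lowest located minimum and given in electronic energy, in the gas phase, at ωB97M-V/def2-TZVP//B3LYP-D3(BJ)/def2-SVP. On that count the saddle point stands at a barrier of 39.3 kcal/mol at ωB97M-V/def2-TZVP//B3LYP-D3(BJ)/def2-SVP in the gas phase, in electronic energy, above the reactant at its lowest located minimum. The blind forecast of 31.0 kcal/mol for the barrier in electronic energy above the reactant at its lowest located minimum at ωB97M-V/def2-TZVP//B3LYP-D3(BJ)/def2-SVP in the gas phase lies 8.3 kcal/mol under the calculated value.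

Now the kind of energy. The vibrational zero point brings a barrier of 34.1 kcal/mol at ωB97M-V/def2-TZVP//B3LYP-D3(BJ)/def2-SVP in the gas phase, in electronic energy with zero-point energy, above the reactant at its lowest located minimum. The enthalpy of activation is the difference in heat content between the saddle point and the reactant, with zero-point and thermal energy included. Next comes a barrier of 34.3 kcal/mol at ωB97M-V/def2-TZVP//B3LYP-D3(BJ)/def2-SVP in the gas phase, in enthalpy, above the reactant at its lowest located minimum. The harmonic treatment of free energy gives a barrier of 32.5 kcal/mol at ωB97M-V/def2-TZVP//B3LYP-D3(BJ)/def2-SVP in the gas phase, in free energy (harmonic, 1 atm), above the reactant at its lowest located minimum. Going from electronic energy to free energy (harmonic, 1 atm) at B3LYP-D3(BJ)/def2-SVP in the gas phase lowers the barrier, counted from the reactant at its lowest located minimum, by 6.8 kcal/mol. The low modes come next, with a barrier of 33.4 kcal/mol at ωB97M-V/def2-TZVP//B3LYP-D3(BJ)/def2-SVP in the gas phase, in free energy (low modes after Grimme, 1 atm), above the reactant at its lowest located minimum. The standard state comes last, with a barrier of 32.5 kcal/mol at ωB97M-V/def2-TZVP//B3LYP-D3(BJ)/def2-SVP in the gas phase, in free energy (harmonic, 1 M), above the reactant at its lowest located minimum and a barrier of 33.4 kcal/mol at ωB97M-V/def2-TZVP//B3LYP-D3(BJ)/def2-SVP in the gas phase, in free energy (low modes after Grimme, 1 M), above the reactant at its lowest located minimum.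

The starting point of the count can change as well. The path itself begins at a minimum of its own, and from there the climb comes to a barrier of 35.7 kcal/mol at ωB97M-V/def2-TZVP//B3LYP-D3(BJ)/def2-SVP in the gas phase, in electronic energy, above the minimum at the reactant end of the path.

Where does the step lead? The step has a reaction energy of 1.1 kcal/mol at B3LYP-D3(BJ)/def2-SVP in the gas phase, in electronic energy, between the minima at the two ends of the path. It has a reaction energy of 3.6 kcal/mol at ωB97M-V/def2-TZVP//B3LYP-D3(BJ)/def2-SVP in the gas phase, in electronic energy, between the minima at the two ends of the path. It also has a reaction energy of 12.4 kcal/mol at ωB97M-V/def2-TZVP//B3LYP-D3(BJ)/def2-SVP in the gas phase, in electronic energy, between the separate, relaxed molecules of the two sides. The blind forecast of 7.0 kcal/mol for the reaction energy in electronic energy between the separate, relaxed molecules of the two sides at ωB97M-V/def2-TZVP//B3LYP-D3(BJ)/def2-SVP in the gas phase lies 5.4 kcal/mol under the calculated value.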